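In `C[Si](C)(C)/[CH:9]=[CH:7]\[CH2:5][SiH3:6]>>C[Si](C)(C)[C@H:9]([CH:7]=[CH2:5])[SiH3:6]`, the molecule on the left carries a trimethylsilyl group on C9 and a silyl group, Si6 with its three hydrogens, on C5. The step drawn here, read from left to right, is a 1,3-silyl shift of an allylsilane.

What is the molecule on the left? It is an open chain of three carbons, C5, C7 and C9, with a double bond between C7 and C9 and a single bond between C5 and C7. C9 bears one hydrogen and the trimethylsilyl group. C7 bears one hydrogen and stands between the two carbons that hold silicon. C5 is a methylene carbon bonded to Si6. Across the double bond, C5 and the trimethylsilyl group are drawn on the same side. Neither structure holds a ring or a formal charge.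

Which bonds change? The Si6-C5 bond breaks and the Si6-C9 bond forms, in the same step. C5-C7 rises to a double bond, and C7-C9 drops to a single bond.

What stays as it is? Si6 keeps its three hydrogens, and the trimethylsilyl group stays on C9. C5 keeps its two hydrogens and C7 keeps its one. C7 has no bond to silicon on either side of the arrow, yet both of its carbon-carbon bonds change order.

What is new in the product? In `[CH2:5]=[CH:7][C@H:9]([SiH3:6])[Si](C)(C)C`, C5 is a methylene end double-bonded to C7, and C9 bears both silicon groups beside its hydrogen and C7. These four different groups make C9 a stereocentre, drawn with one configuration.

Geometries from B3LYP-D3(BJ)/def2-SVP; on them electronic energies in the gas phase, barriers from the reactant at its lowest located minimum.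

48.2 kcal/mol at B3LYP-D3(BJ)/def2-SVP, 46.7 kcal/mol at B3LYP-D3(BJ)/def2-TZVP: this step's barrier moves by -1.5 kcal/mol between the two. For that change the class's median is -1.3 kcal/mol over 138 steps computed alike; eight of ten lie between -1.6 kcal/mol and -0.9 kcal/mol; this step lies inside that span. In eight of ten or more of these steps the class's median, added to the barrier at B3LYP-D3(BJ)/def2-SVP, gave the barrier at B3LYP-D3(BJ)/def2-TZVP to within 0.4 kcal/mol: on a next step of the class computed alike allow for that much. For this step too the sum came within the allowance: 46.9 kcal/mol, 0.2 kcal/mol from its barrier at B3LYP-D3(BJ)/def2-TZVP; without the median added the miss is 1.5 kcal/mol; this step is itself among the 138 steps counted.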